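Which groups sit on the reacting atoms? The reaction as drawn is `COC[S@@+:3]([CH2-:5])[C:6](C)(C)[CH3:4]>>COC[S:3][CH3:5].C[C:6](C)=[CH2:4]`. On the left stands one molecule, a sulfonium ylide. S3 carries a formal positive charge and three carbon groups: a methoxymethyl group, the methylene C5 with a formal negative charge, and a tert-butyl group joined through its quaternary carbon C6. C4 is one of the three methyl carbons on C6, and H4 is one of the hydrogens on C4.

The step drawn here, read from left to right, is an alpha',beta elimination of a free sulfonium ylide over five centres, the ylide carbon taking the beta hydrogen, giving an alkene and a sulfide.

Which drawn bonds change? H4-C5 forms, and H4-C4 and C6-S3 break.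

What is new in the products? C4-C6 rises to a double bond, with two hydrogens on C4 and two methyl groups on C6. C5, now bearing the former H4, is a methyl group on S3, the uncharged sulfur of the sulfide.

One level throughout, B3LYP-D3(BJ)/def2-SVP, gas phase, geometries and harmonic frequencies included; in this class one molecule passes through the saddle point; each barrier is taken from the reactant at its lowest located minimum. To the electronic barrier is added the change in zero-point energy, the energy that a molecule's vibrations keep even at absolute zero. This step's barrier: 8.8 kcal/mol in electronic energy, 7.1 kcal/mol with zero-point energy; the correction is -1.7 kcal/mol. The class is counted over 62 steps: their median correction is -2.2 kcal/mol, and four in five of them fall between -2.4 kcal/mol and -1.9 kcal/mol; the step told here lies over that range. Take 2.2 kcal/mol off a further step's electronic barrier to estimate its barrier with zero-point energy; of the class's counted steps at least four in five lay within the margin, 0.3 kcal/mol. Checked on this step itself: 6.6 kcal/mol from the rule, 7.1 kcal/mol from the calculation, a distance of 0.5 kcal/mol, outside the margin. B3LYP-D3(BJ)/def2-SVP puts this step's electronic barrier too low: on the same geometries ωB97M-V/def2-TZVP gives 17.7 kcal/mol.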